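Let us put the step on the board and read the structures: `[CH:2]#[N+:3][S-:7].C[C:4](c1cccs1)=[O:6]>>C[C@:4]1(c2cccs2)[S:7][N:3]=[CH:2][O:6]1`. On the left, `[CH:2]#[N+:3][S-:7]` has C2 carrying a single hydrogen and joined by a triple bond to N3. N3 carries the formal positive charge, and S7, bonded to it, carries the formal negative one. In `C[C:4](=[O:6])c1cccs1`, the carbonyl carbon C4 carries a methyl group and a thiophene ring, and O6 is its carbonyl oxygen. So both atoms of the carbonyl group have a partner at an end of the other molecule. Two bonds form, C2-O6 and S7-C4. O6-C4 drops to a single bond, and C2-N3 is drawn triple on the left and double on the right. The product, `C[C@@:4]1(c2cccs2)[O:6][CH:2]=[N:3][S:7]1`, has a five-membered ring of C4, S7, N3, C2 and O6, with the methyl group and the thiophene ring both still on C4.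

The step drawn here, read from left to right, is a 1,3-dipolar cycloaddition of a nitrile sulfide to a carbonyl group.

The saddle point and the minima on both sides are optimised at B3LYP-D3(BJ)/def2-SVP, and every other level we discuss is a single point on those geometries. How high is the barrier at the geometry's own level? What does each of the other levels do to that number? To fix our terms, unless something else is named, an energy here is an electronic energy at B3LYP-D3(BJ)/def2-SVP in the gas phase and a barrier is counted from the separated molecules.

We begin with the shifts, and with the level that shares its basis set with the geometry's own. From B3LYP-D3(BJ)/def2-SVP to ωB97X-D/def2-SVP//B3LYP-D3(BJ)/def2-SVP the barrier, counted from the separated molecules, rises by 4.4 kcal/mol; both barriers are in electronic energy in the gas phase. Now we stay with that functional and take another basis set. From B3LYP-D3(BJ)/def2-SVP to ωB97X-D/6-311+G(d,p)//B3LYP-D3(BJ)/def2-SVP the barrier, counted from the separated molecules, rises by 6.3 kcal/mol; both barriers are in electronic energy in the gas phase. Next we hold that basis set and change the functional. From B3LYP-D3(BJ)/def2-SVP to M06-2X/6-311+G(d,p)//B3LYP-D3(BJ)/def2-SVP the barrier, counted from the separated molecules, rises by 5.0 kcal/mol; both barriers are in electronic energy in the gas phase. One level remains, with a functional and a basis set of its own. From B3LYP-D3(BJ)/def2-SVP to ωB97M-V/def2-TZVP//B3LYP-D3(BJ)/def2-SVP the barrier, counted from the separated molecules, rises by 4.6 kcal/mol; both barriers are in electronic energy in the gas phase.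

Now the barriers themselves, in the same order. Our starting entry on the board is a 5.4 kcal/mol barrier at B3LYP-D3(BJ)/def2-SVP in the gas phase, in electronic energy, above the separated molecules. Beneath it we write a 9.8 kcal/mol barrier at ωB97X-D/def2-SVP//B3LYP-D3(BJ)/def2-SVP in the gas phase, in electronic energy, above the separated molecules. The next line carries an 11.7 kcal/mol barrier at ωB97X-D/6-311+G(d,p)//B3LYP-D3(BJ)/def2-SVP in the gas phase, in electronic energy, above the separated molecules. Then comes a 10.4 kcal/mol barrier at M06-2X/6-311+G(d,p)//B3LYP-D3(BJ)/def2-SVP in the gas phase, in electronic energy, above the separated molecules. The list of barriers closes with a 10.0 kcal/mol barrier at ωB97M-V/def2-TZVP//B3LYP-D3(BJ)/def2-SVP in the gas phase, in electronic energy, above the separated molecules.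

What about the two ends of the step, the separated reactants and the ring? We open this second column with a -28.1 kcal/mol reaction energy at B3LYP-D3(BJ)/def2-SVP in the gas phase, in electronic energy, between the separate, relaxed molecules of the two sides. Under it goes a -32.7 kcal/mol reaction energy at ωB97X-D/def2-SVP//B3LYP-D3(BJ)/def2-SVP in the gas phase, in electronic energy, between the separate, relaxed molecules of the two sides. The next entry is a -29.9 kcal/mol reaction energy at ωB97X-D/6-311+G(d,p)//B3LYP-D3(BJ)/def2-SVP in the gas phase, in electronic energy, between the separate, relaxed molecules of the two sides. Then we add a -31.5 kcal/mol reaction energy at M06-2X/6-311+G(d,p)//B3LYP-D3(BJ)/def2-SVP in the gas phase, in electronic energy, between the separate, relaxed molecules of the two sides. The column ends with a -35.0 kcal/mol reaction energy at ωB97M-V/def2-TZVP//B3LYP-D3(BJ)/def2-SVP in the gas phase, in electronic energy, between the separate, relaxed molecules of the two sides.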